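A methyl group sits on each of the two carbons that react, and a phenyl ring sits on the imine nitrogen: `C[C:8]#[N+:7][O-:1].C/[CH:5]=[N:3]/c1ccccc1>>C[C:8]1=[N:7][O:1][C@H:5](C)[N:3]1c1ccccc1`. As drawn, from left to right, this step is a 1,3-dipolar cycloaddition of a nitrile oxide to an imine.

The nitrile oxide `C[C:8]#[N+:7][O-:1]` brings a chain of three reacting atoms, C8, N7 and O1, and its one substituent is the methyl group on C8. N7 carries the formal plus charge and the end oxygen O1 carries the formal minus charge. C8 bears no hydrogen, and O1 is bonded to N7 alone. C8-N7 is drawn as a triple bond and N7-O1 as a single bond.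

The imine `C/[CH:5]=[N:3]/c1ccccc1` brings the other two reacting atoms, C5 and N3, joined by a double bond. C5 bears a methyl group and one hydrogen, and N3 bears the phenyl ring and no hydrogen.

Two bonds form. C8-N3 joins the carbon end of the chain to the imine nitrogen, and O1-C5 joins the oxygen end to the imine carbon. N3-C5 drops to a single bond, and C8-N7 is a double bond in the product `C[C:8]1=[N:7][O:1][C@H:5](C)[N:3]1c1ccccc1`. That product is a neutral five-membered ring with no formal charges left on N7 or O1. In it, C8 keeps its methyl group and N3 its phenyl ring, while C5, with its methyl group and hydrogen, is a stereocentre, drawn as one hand.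

On geometries from B3LYP-D3(BJ)/def2-SVP throughout: electronic energies in the gas phase, with barriers from the separated molecules. 5.5 kcal/mol at B3LYP-D3(BJ)/def2-SVP, 8.6 kcal/mol at B3LYP-D3(BJ)/def2-TZVP: this step's barrier moves by +3.1 kcal/mol between the two. In its class, 50 steps computed alike, the same change comes to +3.1 kcal/mol in the median and to between +2.0 kcal/mol and +4.2 kcal/mol in eight of ten: this step lies inside that span. In eight of ten or more of these steps the class's median, added to the barrier at B3LYP-D3(BJ)/def2-SVP, gave the barrier at B3LYP-D3(BJ)/def2-TZVP to within 1.1 kcal/mol: on a next step of the class computed alike allow for that much. For this step too the sum came within the allowance: 8.6 kcal/mol, 0.0 kcal/mol from its barrier at B3LYP-D3(BJ)/def2-TZVP; with nothing added the two barriers lie 3.1 kcal/mol apart; this step is itself among the 50 steps counted.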